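In `N#C[C:8]([CH:3]=[CH2:7])=[CH2:2].CO/[CH:9]=[CH:1]/C#N>>CO[C@@H:9]1[CH2:7][CH:3]=[C:8](C#N)[CH2:2][C@H:1]1C#N`, two bonds have to be made: C7-C9 forms and C2-C1 forms. C7-C3 drops to a single bond, C8-C2 drops to a single bond, C9-C1 drops to a single bond, and C3-C8 rises to a double bond. Counting round the product, C9, C7, C3, C8, C2 and C1 close a six-membered ring, which carries the methoxy group on C9 and cyano groups on C8 and C1. As drawn, from left to right, this step is a Diels-Alder reaction.

At the transition state the reacting atoms form a ring of six atoms, and the shape is endo, with the cyano group as the reference group. How high does that saddle point lie? And which starting point, which level and which kind of energy stand behind any one number for that height?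

Any height needs a convention. Here the level is ωB97M-V/def2-TZVP//B3LYP-D3(BJ)/def2-SVP in the gas phase, energies are told in electronic energy and a barrier is measured from the separated molecules, save where something else is named. The climb to the saddle point then comes out as a 24.7 kcal/mol barrier in electronic energy above the separated molecules at ωB97M-V/def2-TZVP//B3LYP-D3(BJ)/def2-SVP in the gas phase.

From where else can the count begin? The two molecules also form a complex at the reactant end of the path, and that minimum is a starting point of its own. Here the calculation finds a 23.4 kcal/mol barrier in electronic energy above the complex of the two partners at ωB97M-V/def2-TZVP//B3LYP-D3(BJ)/def2-SVP in the gas phase.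

How far apart do the two zeros lie at the level of the geometry? The barrier in electronic energy at B3LYP-D3(BJ)/def2-SVP in the gas phase counted from the complex of the two partners and that counted from the separated molecules lie 0.4 kcal/mol apart, which counts as about the same. The depth of the complex is no sharp number here: in a double-zeta basis close partners borrow each other's basis functions, and that lowers both the complex and the transition state by a few kcal/mol against the separated molecules.

Now the energy method changes while the structures stay. The saddle point and the minima are kept, so what does each level make of them? The barrier in electronic energy above the separated molecules in the gas phase, always with the saddle point and the minima on both sides as optimised at B3LYP-D3(BJ)/def2-SVP, comes to 18.0 kcal/mol at B3LYP-D3(BJ)/def2-SVP, 27.1 kcal/mol at B3LYP/6-31G(d), 17.8 kcal/mol at B3LYP-D3(BJ)/6-31G(d), 18.8 kcal/mol at PBE0-D3(BJ)/def2-TZVP and 24.7 kcal/mol at ωB97M-V/def2-TZVP.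

How large is each shift against the level of the geometry? In one comparison, in electronic energy in the gas phase, the change from B3LYP-D3(BJ)/def2-SVP to B3LYP/6-31G(d)//B3LYP-D3(BJ)/def2-SVP raises the barrier, counted from the separated molecules, by 9.1 kcal/mol. In another, in electronic energy in the gas phase, the change from B3LYP-D3(BJ)/def2-SVP to B3LYP-D3(BJ)/6-31G(d)//B3LYP-D3(BJ)/def2-SVP moves the barrier, counted from the separated molecules, by 0.2 kcal/mol: the two values count as about the same. In a further comparison, in electronic energy in the gas phase, the change from B3LYP-D3(BJ)/def2-SVP to PBE0-D3(BJ)/def2-TZVP//B3LYP-D3(BJ)/def2-SVP moves the barrier, counted from the separated molecules, by 0.8 kcal/mol: the two values count as about the same.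

Where does the step lead, once the saddle point is passed? The path closes with a reaction energy that comes to -40.3 kcal/mol in electronic energy between the minima at the two ends of the path at B3LYP-D3(BJ)/def2-SVP in the gas phase. The step shows a reaction energy that comes to -43.4 kcal/mol in electronic energy between the minima at the two ends of the path at ωB97M-V/def2-TZVP//B3LYP-D3(BJ)/def2-SVP in the gas phase.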